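You asked what happens when this amide turns, so take the molecule as drawn: `COc1ccc(C)c2s[c:2]([NH:4][C:7]([C:6]3=[C:1](C)OCC[O:3]3)=[O:8])nc12`. Start at the methoxy group on the benzene ring, pass the methyl group on that same ring, and cross into the fused thiazole ring, where sulfur and the ring nitrogen both hold C2. From C2 the walk steps out to N4, which carries H4, and on to C7, the carbonyl carbon bearing O8. Beyond C7 sits C6, a ring carbon joined by a double bond to C1, which bears a methyl group. O3 hangs on C6, and two methylene groups and a second oxygen complete that ring back to C1.

No bond forms or breaks: this is a rotation about the carbon-nitrogen bond in an N-aryl amide. The axis is C7-N4: N4 brings C2 and H4 to it, and C7 brings O8 and C6. The energies and coordinates were produced by the neural network potential OrbMol v2.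

The drawing leaves several things open. Which group faces O8 at each stop? How far does the axis stretch on the way? Do the three bonds at N4 stay in one plane? What becomes of the contact between H4 and O3? Does the neighbouring bond C7-C6 take part? And what does the trip cost?

Begin with the groups on N4. In the first minimum C2 stands on the side of O8, and in the second minimum H4 does. At the saddle point the dihedral angle O8-C7-N4-H4 comes to 111°; it is about 180° in the first minimum and about 10° in the second minimum. The torsion O8-C7-N4-C2 is about 0° in the first minimum, -115° in the transition structure and about -155° in the second minimum. At the transition state C2 and H4 straddle the carbonyl plane and lean away from O8.

Now look at the axis and its nitrogen end. C7-N4 is 1.37 Å in the first minimum, 1.45 Å in the transition structure and 1.38 Å in the second minimum. In the first minimum the sum of the three bond angles at N4 is 360°, at the transition state about 345°, in the second minimum 359°. At the transition state H4···O3 measures 2.7 Å; it is 2.1 Å in the first minimum and 3.7 Å in the second minimum.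

The ring side has its own story. C7-C6 turns as well on the way. The departure from flat about C7-C6 moves from about 5° through about 5° in the transition state to about 40°. C7-C6 goes from 1.47 Å in the first minimum to 1.47 Å at the transition state and to 1.49 Å in the second minimum.

Last come the energies. Gas-phase electronic energy is meant, measured from the first minimum. The path opens with a climb of 18.1 kcal/mol to the saddle point. The path was traced from a single initial conformer. The end lies 9.0 kcal/mol above the start. OrbMol v2 approximates ωB97M-V in def2-TZVPD. The second minimum faces 9.1 kcal/mol for the reverse step. Only one of the two ways over the top was calculated.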